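`F[C:7]([CH:9]=[CH2:5])=[CH2:1].O=C/[CH:4]=[CH:3]/Cl`

Two new bonds have to be made: C5-C3 forms and C1-C4 forms. They join the ends of the diene `F[C:7]([CH:9]=[CH2:5])=[CH2:1]` to the two alkene carbons of `O=C/[CH:4]=[CH:3]/Cl`. Within the diene, C5-C9 drops to a single bond and C7-C1 drops to a single bond, while C9-C7 rises to a double bond. In the other molecule, C3-C4 drops to a single bond. No bond breaks outright.

What comes out of this? The product `O=C[C@@H:4]1[CH2:1][C:7](F)=[CH:9][CH2:5][C@H:3]1Cl` is a cyclohexene that carries fluorine on C7, chlorine on C3 and the aldehyde group on C4.

What does the saddle point look like? The reacting atoms form a ring of six atoms there, the diene is s-cis, and the approach is endo. The geometry was optimised at B3LYP-D3(BJ)/def2-SVP in the gas phase.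

How high is the barrier, and from where is it counted? As a convention for every energy below, barriers are counted from the separated molecules; unless something else is named they are given in electronic energy, in the gas phase, at B3LYP-D3(BJ)/def2-SVP. The optimised structures lead to a 12.1 kcal/mol barrier in electronic energy above the separated molecules at B3LYP-D3(BJ)/def2-SVP in the gas phase. For the step as a whole the calculation finds a reaction energy of -46.1 kcal/mol in electronic energy between the separate, relaxed molecules of the two sides at B3LYP-D3(BJ)/def2-SVP in the gas phase.

What part of that barrier belongs to the dispersion term? A single point with the term left out yields a 22.4 kcal/mol barrier in electronic energy above the separated molecules at B3LYP/def2-SVP//B3LYP-D3(BJ)/def2-SVP in the gas phase. Put as a difference, at B3LYP-D3(BJ)/def2-SVP, in electronic energy, the D3(BJ) dispersion term lowers the barrier, counted from the separated molecules, by 10.2 kcal/mol.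

What does the other basis set give with this same uncorrected method? The answer is a 22.0 kcal/mol barrier in electronic energy above the separated molecules at B3LYP/6-31G(d)//B3LYP-D3(BJ)/def2-SVP in the gas phase. Against the geometry's own level, in electronic energy in the gas phase, the change from B3LYP-D3(BJ)/def2-SVP to B3LYP/6-31G(d)//B3LYP-D3(BJ)/def2-SVP raises the barrier, counted from the separated molecules, by 9.9 kcal/mol.

What about the two range-separated levels? One of them returns a 16.3 kcal/mol barrier in electronic energy above the separated molecules at ωB97X-D/def2-SVP//B3LYP-D3(BJ)/def2-SVP in the gas phase, and in electronic energy in the gas phase, the change from B3LYP-D3(BJ)/def2-SVP to ωB97X-D/def2-SVP//B3LYP-D3(BJ)/def2-SVP raises the barrier, counted from the separated molecules, by 4.1 kcal/mol. Its value for the whole step is a reaction energy of -53.6 kcal/mol in electronic energy between the separate, relaxed molecules of the two sides at ωB97X-D/def2-SVP//B3LYP-D3(BJ)/def2-SVP in the gas phase.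

The remaining level comes with a triple-zeta basis set. It has a 19.0 kcal/mol barrier in electronic energy above the separated molecules at ωB97M-V/def2-TZVP//B3LYP-D3(BJ)/def2-SVP in the gas phase and a reaction energy of -47.1 kcal/mol in electronic energy between the separate, relaxed molecules of the two sides at ωB97M-V/def2-TZVP//B3LYP-D3(BJ)/def2-SVP in the gas phase. For this saddle point, in electronic energy in the gas phase, the change from B3LYP-D3(BJ)/def2-SVP to ωB97M-V/def2-TZVP//B3LYP-D3(BJ)/def2-SVP raises the barrier, counted from the separated molecules, by 6.8 kcal/mol.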